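`[N-:6]=[N+:7]=[O:4].C[C:1](C)=[CH:2]Oc1ccccc1>>C[C:1]1(C)[N:6]=[N:7][O:4][C@H:2]1Oc1ccccc1`

`[N-:6]=[N+:7]=[O:4].COC(OC)[CH:2]=[C:1](C)C>>COC(OC)[C@H:2]1[O:4][N:7]=[N:6][C:1]1(C)C`

The two reactions drawn here belong to one class: read from left to right, each is a 1,3-dipolar cycloaddition of nitrous oxide to an alkene.

One group is swapped between the two structures, and it sits on C2: a phenoxy group in the phenoxy member, a dimethoxymethyl group in the dimethoxymethyl member. Everything else is shared. Nitrous oxide is the same three-atom chain in both, N6-N7-O4, drawn with a formal negative charge on N6 and a formal positive charge on N7. The alkene has its double bond between C1 and C2. C1 carries two methyl groups; C2 carries one hydrogen plus the varied group. In the phenoxy member, an oxygen links C2 to a benzene ring. In the dimethoxymethyl member, C2 is bonded to a carbon that carries one hydrogen and two methoxy groups. Two new bonds form in each reaction. O4-C2 forms right on the carbon with the varied group, so that group stands on an atom that gains a bond. N6-C1 forms at the neighbouring carbon. No bond breaks as drawn: C2-C1 drops to a single bond, and O4-N7 drops to a single bond. Each product is a ring of five atoms, running C1, N6, N7, O4, C2, drawn with a double bond between N6 and N7. In the ring, C1 still has its two methyl groups, and C2 has its hydrogen and the varied group.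

The numbers compared are electronic energies in the gas phase; the two barriers have the same kind of zero: the separated molecules; two barriers that lie 1.0 kcal/mol or less apart count as too close to call; both levels use one set of geometries, optimised at B3LYP-D3(BJ)/def2-SVP.

The barriers at B3LYP-D3(BJ)/def2-SVP are 21.7 kcal/mol for the phenoxy member and 23.2 kcal/mol for the dimethoxymethyl member: the two lie 1.5 kcal/mol apart, and the phenoxy member has the lower barrier.

The phenoxy member comes to a barrier of 25.1 kcal/mol at B3LYP-D3(BJ)/def2-TZVP, the dimethoxymethyl member to one of 27.0 kcal/mol, a gap of 1.9 kcal/mol with the phenoxy member as the lower.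

Between B3LYP-D3(BJ)/def2-SVP and B3LYP-D3(BJ)/def2-TZVP the two barriers move by +3.4 kcal/mol (the phenoxy member) and +3.8 kcal/mol (the dimethoxymethyl member); the gap between the two, counted as the dimethoxymethyl member's barrier less the phenoxy member's, changes from +1.5 kcal/mol to +1.9 kcal/mol, by 0.4 kcal/mol.

Taking the counted pairs of the class together, 214 pairs of 201 reactions, the same change of level moves a barrier by 3.3 kcal/mol in the median and a pair's gap by 0.2 kcal/mol, sizes without sign; eight of ten gaps move by 0.5 kcal/mol or less; 120 of the pairs have a gap that is called at B3LYP-D3(BJ)/def2-SVP: at B3LYP-D3(BJ)/def2-TZVP the order is kept in 111 of these, turned round in none and too close to call in 9; this pair is among those counted.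

Should a further pair of this class come up, what the gap is at B3LYP-D3(BJ)/def2-SVP serves as the estimate at B3LYP-D3(BJ)/def2-TZVP, and eight of ten stay within 0.5 kcal/mol of that; a single barrier is another matter: its median move, 3.3 kcal/mol, is at least twice the gap's, 0.2 kcal/mol; how true either level is lies outside these numbers.

Here the gap moves by 0.4 kcal/mol, which is within the allowance of 0.5 kcal/mol; the pair's order holds: the phenoxy member has the lower barrier at B3LYP-D3(BJ)/def2-SVP and at B3LYP-D3(BJ)/def2-TZVP.

How often such an estimate holds was counted on some computed cases of the class; for further cases it may hold less often.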